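Note to self, for the level comparison on this step: `c1ccc([C:5]#[N+:4][S-:6])cc1.C/[CH:7]=[CH:1]/C=O>>C[C@H:7]1[C:5](c2ccccc2)=[N:4][S:6][C@@H:1]1C=O`.

C5 carries the phenyl ring and is triply bonded to N4, which bears the formal plus charge. S6, at the end of that chain, bears the formal minus charge. On the other partner, C7 carries the methyl group and C1 carries the aldehyde group, and the double bond joins C7 to C1. On the right-hand side, C5-C7 and S6-C1 are the two new bonds, C7-C1 drops to a single bond, and C5-N4 is drawn double. So the sulfur ends up on the aldehyde-bearing carbon, and a ring of five atoms closes.

As drawn, from left to right, this step is a 1,3-dipolar cycloaddition of a nitrile sulfide to an alkene.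

The geometries of the saddle point and of the minima on both sides come from B3LYP-D3(BJ)/def2-SVP, in the gas phase, and every other level here is a single point on those structures. At the saddle point the shape is s-cis: the oxygen of the carbonyl group on C1 lies on the same side of its bond to C1 as the double bond C7-C1. How high is the barrier to making these two bonds? And how far does that number differ from level to level?

For the energies, unless the sentence names something else, read every energy as electronic energy at B3LYP-D3(BJ)/def2-SVP in the gas phase and every barrier as measured from the separated molecules.

Take the dispersion term on its own. At B3LYP-D3(BJ)/def2-SVP, in electronic energy, the D3(BJ) dispersion term lowers the barrier, counted from the separated molecules, by 10.8 kcal/mol. Now the basis set alone: with B3LYP-D3(BJ)/def2-SVP as the reference, B3LYP-D3(BJ)/6-31G(d)//B3LYP-D3(BJ)/def2-SVP moves the barrier, counted from the separated molecules, by no more than 0.9 kcal/mol, in electronic energy in the gas phase: the two values count as about the same. Next comes a level with another functional on that same basis set: with B3LYP-D3(BJ)/def2-SVP as the reference, M06-2X/6-31G(d)//B3LYP-D3(BJ)/def2-SVP gives a barrier, counted from the separated molecules, that is 4.5 kcal/mol higher, in electronic energy in the gas phase. The last two levels share one basis set. For the first of them, with B3LYP-D3(BJ)/def2-SVP as the reference, PBE0-D3(BJ)/def2-TZVP//B3LYP-D3(BJ)/def2-SVP gives a barrier, counted from the separated molecules, that is 2.0 kcal/mol higher, in electronic energy in the gas phase. For the second, with B3LYP-D3(BJ)/def2-SVP as the reference, ωB97X-D/def2-TZVP//B3LYP-D3(BJ)/def2-SVP gives a barrier, counted from the separated molecules, that is 7.4 kcal/mol higher, in electronic energy in the gas phase.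

Now the barriers themselves, in the same order of levels: keeping the structures of the saddle point and of the minima on both sides as B3LYP-D3(BJ)/def2-SVP gave them, the barrier in electronic energy above the separated molecules in the gas phase is 2.9 kcal/mol at B3LYP-D3(BJ)/def2-SVP, 13.7 kcal/mol at B3LYP/def2-SVP, 3.8 kcal/mol at B3LYP-D3(BJ)/6-31G(d), 7.4 kcal/mol at M06-2X/6-31G(d), 4.9 kcal/mol at PBE0-D3(BJ)/def2-TZVP and 10.3 kcal/mol at ωB97X-D/def2-TZVP.

What about the energy of the whole step, from the two reactants to the ring `C[C@H]1C(c2ccccc2)=NS[C@@H]1C=O`? The geometry's own level has a -39.7 kcal/mol reaction energy in electronic energy between the separate, relaxed molecules of the two sides at B3LYP-D3(BJ)/def2-SVP in the gas phase. With the dispersion term off, the calculation has a -29.1 kcal/mol reaction energy in electronic energy between the separate, relaxed molecules of the two sides at B3LYP/def2-SVP//B3LYP-D3(BJ)/def2-SVP in the gas phase. The change of basis set brings a -39.5 kcal/mol reaction energy in electronic energy between the separate, relaxed molecules of the two sides at B3LYP-D3(BJ)/6-31G(d)//B3LYP-D3(BJ)/def2-SVP in the gas phase. Next in line stands a -45.1 kcal/mol reaction energy in electronic energy between the separate, relaxed molecules of the two sides at M06-2X/6-31G(d)//B3LYP-D3(BJ)/def2-SVP in the gas phase. The pair that shares a basis set comes last, starting with a -46.5 kcal/mol reaction energy in electronic energy between the separate, relaxed molecules of the two sides at PBE0-D3(BJ)/def2-TZVP//B3LYP-D3(BJ)/def2-SVP in the gas phase. Its second member has a -43.5 kcal/mol reaction energy in electronic energy between the separate, relaxed molecules of the two sides at ωB97X-D/def2-TZVP//B3LYP-D3(BJ)/def2-SVP in the gas phase.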